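The question is which bonds are made and broken in `[H]/N=[CH:7]/[C:3](=O)O.C[C:8](C)=[CH2:9]>>[H]/N=[CH:7]/[C:8](C)(C)[CH2:9][C:3](=O)O`, and what barrier the calculation finds for this step. C8-C7 forms, C9-C3 forms and C3-C7 breaks, and C8-C9 drops to a single bond. What is called its class here: steps of two public data sets, computed anew, whose bonds form, break and change in order between the same elements and in the same pattern as this one's. One reactant is a small molecule of two carbons, an imine whose carbon is joined directly to a carboxylic acid group. Its C7 is the imine carbon: it bears one hydrogen and a double bond to a nitrogen that itself carries one hydrogen. Its C3 is the carboxyl carbon: it bears a doubly bonded oxygen and a hydroxyl group. The single bond C3-C7 joins these two carbons. The other reactant is isobutene, with its double bond between C8 and C9. C8 bears two methyl groups and no hydrogen; C9 is the methylene end and bears two hydrogens. The carbon-nitrogen double bond, the carbon-oxygen bonds and the hydroxyl group are the same as drawn on both sides of the arrow, and no hydrogen passes from one atom to another. Both reactants and the product carry no formal charge as drawn. At the saddle point the reacting atoms C3, C7, C8 and C9 form a ring of four atoms. What is new in the product is its carbon chain: the imine carbon C7 now bears C8, a quaternary carbon that keeps its two methyl groups, and C9, a methylene group between C8 and C3, now bears the carboxyl carbon. Electronic energies in the gas phase, barriers from the separated molecules; both levels on geometries from B3LYP-D3(BJ)/def2-SVP. -0.5 kcal/mol: by so much this step's barrier moves from M06-2X/def2-TZVP, 69.9 kcal/mol, to ωB97M-V/def2-TZVP, 69.4 kcal/mol. Its class, 189 steps computed alike, has a median of +0.1 kcal/mol for that change, with eight of ten from -1.0 kcal/mol to +1.5 kcal/mol: this step lies inside that span. Between M06-2X/def2-TZVP and ωB97M-V/def2-TZVP the class's median move is small, +0.1 kcal/mol: on a next step of this class computed alike it is the allowance that counts: 1.4 kcal/mol around the barrier at M06-2X/def2-TZVP with the median added, as in eight of ten or more of these steps. For this step too the sum came within the allowance: 70.0 kcal/mol, 0.6 kcal/mol from its barrier at ωB97M-V/def2-TZVP; taken as it is, the barrier at M06-2X/def2-TZVP misses that at ωB97M-V/def2-TZVP by 0.5 kcal/mol; this step is one of the 189 steps counted.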